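Let us begin with what we can read off the board. The methyl member is `C[CH:9]([OH:7])[C:5](C)(N)N`, and the hydrogen member is `C[C:5](N)(N)[CH2:9][OH:7]`. In both, C5 carries a methyl group and two amino groups, and O7 carries H7. In the methyl member, C9 carries a methyl group and one hydrogen; in the hydrogen member, it carries two hydrogens. That is the one change we have made, and it sits directly on a reacting atom. We draw C5-H7 as the bond that forms, while O7-H7 and C5-C9 break and C9-O7 rises to a double bond. The reacting atoms form a ring of four atoms at the transition state. Both members give `CC(N)N`, alongside `CC=O` from the methyl member and `C=O` from the hydrogen member.

From the structures one would expect the methyl group to help at C9, which would become the carbonyl carbon. The forecaster reasoned that an alkyl group should stabilize such a developing carbonyl center by donation from its carbon-hydrogen bonds. It also thought the C5-C9 bond would start out weaker in the methyl member. The forecaster expected the methyl member to have the lower barrier. It judged the methyl group a weak donor, and it thought the gap between the two barriers should stay small beside the demands of the four-center geometry.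

Unless something else is named, an energy here is an electronic energy at ωB97M-V/def2-TZVP on geometries from B3LYP-D3(BJ)/def2-SVP in the gas phase, and a barrier is counted from the minimum at the reactant end of the path. The blind forecast that the methyl member would have the lower barrier holds: the barrier in electronic energy above the minimum at the reactant end of the path at ωB97M-V/def2-TZVP//B3LYP-D3(BJ)/def2-SVP in the gas phase for the hydrogen member, 93.0 kcal/mol, is higher than that for the methyl member, 91.3 kcal/mol. In the calculation, the barrier in electronic energy above the minimum at the reactant end of the path at ωB97M-V/def2-TZVP//B3LYP-D3(BJ)/def2-SVP in the gas phase of the methyl member lies 1.7 kcal/mol below that of the hydrogen member. On the size of that gap, the blind forecast of 3.0 kcal/mol for the gap by which the methyl member would lie below the other, both barriers taken in electronic energy above the minimum at the reactant end of the path at ωB97M-V/def2-TZVP//B3LYP-D3(BJ)/def2-SVP in the gas phase, came out 1.3 kcal/mol too large, which counts as a hit.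

Now we turn to the two transition states. The varied group stands on C9, and the bond to ask about is C5-C9. C5-C9 at the transition state of the methyl member, 2.13 Å, is longer than that bond at the transition state of the hydrogen member, 2.07 Å. Then we follow H7 as it moves between O7 and C5. The methyl member shows 1.45 Å for C5-H7 and 1.30 Å for O7-H7 and 2.13 Å for C5-C9 at the transition state of the methyl member. The hydrogen member shows 1.44 Å for C5-H7 and 1.33 Å for O7-H7 and 2.07 Å for C5-C9 at the transition state of the hydrogen member. The two members are about the same in the C5-H7 distance, the O7-H7 distance, the mean share of their change in bond order that the three forming and breaking bonds have made and the synchronicity, all at the transition state.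

Next we ask how far each bond has come. Bond orders are Wiberg bond orders in the IAO basis, at B3LYP-D3(BJ)/def2-SVP. O7-H7 is further along than C5-H7 at the transition state of the methyl member, and C5-C9 is further along than C5-H7 at the transition state of the methyl member. At the transition state of the hydrogen member, C5-H7 is less advanced than O7-H7, and at the transition state of the hydrogen member, C5-H7 is less advanced than C5-C9. The transition state is central in both members.

We can also look at where the step ends, with the two products apart. There, the reaction energy in electronic energy between the minima at the two ends of the path at ωB97M-V/def2-TZVP//B3LYP-D3(BJ)/def2-SVP in the gas phase for the hydrogen member, 17.6 kcal/mol, is higher than that for the methyl member, 12.7 kcal/mol.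

Does the C5-C9 distance at the transition state go along with the barrier in this pair?

In this pair the lower barrier in electronic energy above the minimum at the reactant end of the path at ωB97M-V/def2-TZVP//B3LYP-D3(BJ)/def2-SVP in the gas phase goes with the longer C5-C9 distance at the transition state.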